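`C/[N:9]=[N+:8](\C)[N-:3]C(=O)C(F)(F)F.C1C[CH:6]=[CH:1]O1`

Two bonds have to be made in this reaction, N9-C1 and N3-C6, and you can read them off the drawing: `C/[N:9]=[N+:8](\C)[N-:3]C(=O)C(F)(F)F.C1C[CH:6]=[CH:1]O1>>C[N:9]1[N:8](C)[N:3](C(=O)C(F)(F)F)[C@H:6]2CCO[C@@H:1]12`. As drawn, no bond breaks outright. N9-N8 drops to a single bond, and C1-C6 drops to a single bond as well. As drawn, from left to right, this step is a 1,3-dipolar cycloaddition of an azimine to an alkene.

Now walk round the two partners with me. In `C/[N:9]=[N+:8](\C)[N-:3]C(=O)C(F)(F)F` you have a chain of three nitrogens, N9, N8 and N3. N9 carries a methyl group, N8 carries the second methyl group and the formal positive charge, and N3 carries the formal negative charge and the trifluoroacetyl group. In `[CH:6]1=[CH:1]OCC1` you have a ring of five atoms, with C1 and C6 joined by the double bond. C1 is the carbon bonded to the ring oxygen, and C6 is bonded to a methylene group of that ring. So each end of the nitrogen chain meets one alkene carbon: N9 goes to C1, and N3 goes to C6. Count round the new ring in the product and you pass N9, N8, N3, C6 and C1, five atoms, and this ring shares C1-C6 with the oxygen ring. The transition state is endo: the rest of the alkene's ring, the ring that holds C1 and C6, points to the side of N8, the dipole's middle atom.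

Now you need two conventions. Barriers are counted from the complex of the two partners; unless something else is named they are given in electronic energy, in the gas phase, at B3LYP-D3(BJ)/def2-SVP. By bond order is meant the Wiberg bond order in the IAO basis.

Fix your eye on the distances N9-C1 and N3-C6. At 1% of the stretch of the path in which the bonds change the electronic energy at B3LYP-D3(BJ)/def2-SVP in the gas phase is 6.8 kcal/mol above the complex of the two partners, with N9-C1 at 2.65 Å (bond order 0.06), N3-C6 at 2.68 Å (0.05). Where does the transition state lie? The transition state lies at 47% of the stretch of the path in which the bonds change. Judged by how far the bond changes have come, the transition state is early. And how high is it? In the calculation the step has a barrier in electronic energy above the complex of the two partners at B3LYP-D3(BJ)/def2-SVP in the gas phase that comes to 14.5 kcal/mol. Right beside it stands a barrier in electronic energy above the complex of the two partners at ωB97M-V/def2-TZVP//B3LYP-D3(BJ)/def2-SVP in the gas phase that comes to 20.2 kcal/mol. Along the path the bonds change in one stage.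

Stay with N9-C1 and N3-C6 and move on along the path. At 96% of the stretch of the path in which the bonds change the electronic energy at B3LYP-D3(BJ)/def2-SVP in the gas phase is 21.4 kcal/mol below the complex of the two partners, with N9-C1 at 1.56 Å (bond order 0.93), N3-C6 at 1.59 Å (0.89). At 96% of that stretch the path is not yet at its end: the energy there lies 14.5 kcal/mol above the minimum at the product end of the path. The calculation gives a -35.9 kcal/mol reaction energy in electronic energy between the minima at the two ends of the path at B3LYP-D3(BJ)/def2-SVP in the gas phase.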